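Here is your molecule: `[n:3]1(-[c:8]2ccc(Cl)cc2)c(Cl)n[cH:1][c:6]1-[c:7]1[c:2](ccc(C)[c:10]1[F:4])[F:5]`. No bond forms or breaks here, and the start and the end are drawn alike. Begin at the methyl group on the six-membered benzene ring, then walk round that ring, past two carbons that carry only hydrogens, through C2, and on until you stand at C7. From there one bond, C7-C6, carries you into a five-membered ring holding two nitrogens, with a chlorine on the carbon between them. That bond is the part that moves. Both energies and geometries are those of a neural network potential, OrbMol v2. What flanks it? Next to the axis, C10 bears a fluorine, C2 bears a fluorine, C1 bears a hydrogen and N3 bears an aryl ring. That aryl ring, joined at C8, is a benzene ring with a chlorine on its far side. The motion is a biaryl-type turn through the plane. Hold the five-membered ring still in your mind and swing the fluorine-bearing ring about the axis. Which neighbours must meet on the way? Going through the plane brings C2 past C1 and C10 past N3. The drawing leaves the rest open, and you can now follow three points along the path: the form it leaves, the transition state and the form it reaches. How far does the axis turn? At the saddle point the twist about C7-C6 comes to 0°; it is about 60° in the form it leaves and about 60° in the form it reaches. The torsion angle C2-C7-C6-N3 is 180° at the saddle. How near do the passing atoms come? Where C2 passes C1, the nearest approach is F5···H1 at 2.08 Å. Where C10 passes N3, the nearest approach is F4···C8 at 2.54 Å. Does the axis itself stretch, and do the rings splay? C7-C6 moves from 1.47 Å through 1.48 Å at the saddle point to 1.47 Å. The angle C10-C7-C6 moves from 122° through 128° at the saddle point to 122°. Does anything else stir? The group joined through N3-C8 turns as well. The potential was trained to match ωB97M-V in def2-TZVPD. Now you can ask what the climb costs. Barriers start from the starting minimum, as gas-phase electronic energy. The passage through the plane takes a 9.4 kcal/mol barrier. The path started from one initial conformer. Do the two ends of the path differ? The end minus the start comes to 0.1 kcal/mol, and the two count as level. A second flat form, C2 beside N3, was left out.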